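Exam question: follow this ring as it comes apart, and state where the transition state lies and how high the barrier is.

In `O=[c:6]1[o:2][c:4](-c2ccc(Br)o2)[n:7][s:8]1`, C4 carries the bromofuryl group and is bonded to O2 and N7. C6 carries the carbonyl oxygen and is bonded to O2 and S8, and N7 is bonded to S8. The ring as drawn has five members. The reaction as drawn is `O=[c:6]1[o:2][c:4](-c2ccc(Br)o2)[n:7][s:8]1>>O=[C:6]=[O:2].Brc1ccc([C:4]#[N+:7][S-:8])o1`. Two bonds break in it, C4-O2 and S8-C6. The step drawn here, read from left to right, is a loss of carbon dioxide from a 1,3,4-oxathiazol-2-one to a nitrile sulfide. The drawn products show O2 bonded to C6 in carbon dioxide, and C4 bonded to N7 and N7 to S8 in the nitrile sulfide.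

The forecaster reasoned that the soft sulfur at S8 would make S8-C6 weak and easily stretched. The forecaster thought that lone pairs of oxygen would keep C4-O2 short and firm. S8-C6 was therefore expected to change before C4-O2. That lead would give a path in two stages, with a ring open at sulfur until C4-O2 gave way. The forecaster reasoned that a roughly thermoneutral reaction would put the transition state around the middle of the path. The forecaster argued that the barrier would have to pay for a reactive dipole that the bromofuryl group would stabilise only modestly.

For what follows, barriers are counted from the minimum at the reactant end of the path; unless something else is named they are given in electronic energy, in the gas phase, at B3LYP-D3(BJ)/def2-SVP. Bond orders are Wiberg bond orders in the IAO basis.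

The bonds to watch on the climb are C4-O2 and S8-C6: 50% into the stretch of the path in which the bonds change, the electronic energy at B3LYP-D3(BJ)/def2-SVP in the gas phase stands at 35.3 kcal/mol above the minimum at the reactant end of the path; C4-O2 is 2.03 Å long (bond order 0.28), S8-C6 is 2.22 Å long (0.51).

Where does the transition state lie? The transition state comes at 50% of the stretch of the path in which the bonds change. On the character of this saddle point, the blind forecast that the transition state would be central does not hold: the two breaking bonds have made 62% of their change in bond order at the transition state, on average: by that measure (under 40% early, over 60% late) it is late; where it lies on the way, in per cent of the stretch, is another measure.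

The climb to it comes out as a barrier in electronic energy above the minimum at the reactant end of the path at ωB97M-V/def2-TZVP//B3LYP-D3(BJ)/def2-SVP in the gas phase that comes to 43.8 kcal/mol. On the path itself, the calculation finds a barrier in electronic energy above the minimum at the reactant end of the path at B3LYP-D3(BJ)/def2-SVP in the gas phase that comes to 35.3 kcal/mol. The blind forecast of 33.0 kcal/mol for the barrier in electronic energy above the minimum at the reactant end of the path at B3LYP-D3(BJ)/def2-SVP in the gas phase was 2.3 kcal/mol too low.

Do the two breaking bonds change together or one after the other? C4-O2 reaches half of its change at 35% of the stretch of the path in which the bonds change, and S8-C6 reaches half of its change at 49% of that stretch. At the transition state, S8-C6 is less advanced than C4-O2. The blind forecast that S8-C6 would change before C4-O2 along the path is one that the numbers lean against: they put C4-O2 ahead, though not by enough on every measure for a firm call. On the shape of the path, the forecast that the path would run in two stages does not hold: the path has a single stage.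

Then the same two bonds, C4-O2 and S8-C6, are read on the other side of the crest: 99% into the stretch of the path in which the bonds change, the electronic energy at B3LYP-D3(BJ)/def2-SVP in the gas phase stands at 19.7 kcal/mol above the minimum at the reactant end of the path; C4-O2 is 2.46 Å long (bond order 0.02), S8-C6 is 2.70 Å long (0.10).

The point at 99% of that stretch is not the path's end: its energy stands 12.1 kcal/mol above the minimum at the product end of the path. The calculation gives a reaction energy of 7.6 kcal/mol in electronic energy between the minima at the two ends of the path at B3LYP-D3(BJ)/def2-SVP in the gas phase. At this level and between these minima, the reaction is more uphill than the roughly thermoneutral one that the forecaster expected. This step's reaction energy is better taken from ωB97M-V/def2-TZVP, which on the same geometries gives +17.9 kcal/mol.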